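`O=c1o[cH:4][cH:1][cH:2][cH:7]1.c1csc([CH:3]=[CH2:8])n1>>O=C1O[C@@H:4]2[CH:1]=[CH:2][C@H:7]1[C@@H:3](c1nccs1)[CH2:8]2`

`O=c1o[cH:4][cH:1][cH:2][cH:7]1.Cc1ccc([CH:3]=[CH2:8])cc1>>Cc1ccc([C@H:3]2[C@@H:7]3C(=O)O[C@@H:4]([CH:1]=[CH:2]3)[CH2:8]2)cc1`

The two reactions drawn here belong to one class: read from left to right, each is a Diels-Alder reaction of a 2-pyrone with an alkene.

The pyrone is the same in both reactions: a six-membered ring of five carbons and one oxygen, with a carbonyl carbon bonded to that ring oxygen. Its diene runs over C4, C1, C2 and C7; C4 is bonded to the ring oxygen and C7 to the carbonyl carbon. The alkene in each reaction has a double bond between C3 and C8, where C8 is a terminal methylene and C3 bears a single group. In the thiazol-2-yl member and the 4-methylphenyl member alike, two bonds form: C7-C3 and C4-C8. None of the drawn bonds breaks. C1-C4, C7-C2 and C3-C8 each drop to a single bond, and C2-C1 rises to a double bond. The one group that is changed sits on C3, an atom that gains a bond. In the thiazol-2-yl member it is a five-membered thiazole ring holding one nitrogen and one sulfur, attached through the carbon between those two atoms. In the 4-methylphenyl member it is a benzene ring attached through one carbon, with a methyl group on the carbon opposite. Each product is a bridged bicyclic lactone with C4 and C7 as bridgeheads. Three two-atom bridges join them: the C2-C1 double bond, the C3-C8 single bond with the group on C3, and the ring oxygen with the carbonyl carbon. C3, C4 and C7 are stereocentres in each product as drawn.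

No lower barrier is named where the two lie within 1.0 kcal/mol; a barrier means, for both members, the height above the separated molecules; no structure is optimised anew for the other kind of energy: geometries and harmonic frequencies are those of B3LYP-D3(BJ)/def2-SVP; every barrier below is computed at B3LYP-D3(BJ)/def2-SVP in the gas phase; the zero-point-corrected energy is the electronic energy plus the zero-point energy of the harmonic vibrations.

For the thiazol-2-yl member the barrier in electronic energy is 11.7 kcal/mol, for the 4-methylphenyl member it is 13.3 kcal/mol: the thiazol-2-yl member has the lower barrier, by 1.6 kcal/mol.

The thiazol-2-yl member's barrier stands at 13.1 kcal/mol and the 4-methylphenyl member's at 14.7 kcal/mol in the zero-point-corrected energy; the thiazol-2-yl member's is the lower by 1.6 kcal/mol.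

The thiazol-2-yl member's barrier moves by +1.4 kcal/mol from electronic energy to the zero-point-corrected energy, the 4-methylphenyl member's by +1.4 kcal/mol: taken as the 4-methylphenyl member's barrier less the thiazol-2-yl member's, the gap is +1.6 kcal/mol before the change and after, the same to the tenth.

Taking the counted pairs of the class together, 178 pairs of 125 reactions, a barrier's move has a median size of 1.5 kcal/mol, a gap's move one of 0.1 kcal/mol, and eight of ten gaps move by no more than 0.2 kcal/mol; among the 128 pairs with a called gap in electronic energy the order is the same in the zero-point-corrected energy for 126, the other way round for none and too close to call for 2; the count takes in this pair too.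

With a further pair of the class in view, what the gap is in electronic energy serves as the estimate in the zero-point-corrected energy, and eight of ten stay within 0.2 kcal/mol of that; the barriers themselves move at least twice as far: 1.5 kcal/mol in the median against 0.1 kcal/mol; how true the harmonic treatment is lies outside these numbers.

Here the gap moves by 0.0 kcal/mol, which is within the allowance of 0.2 kcal/mol; and the order stands: the lower barrier is the thiazol-2-yl member's in electronic energy and in the zero-point-corrected energy.

How often such an estimate holds was counted on some computed cases of the class; for further cases it may hold less often.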